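`[H]/N=N\[N:1]([CH3:7])[CH:4](N)[CH:5]=[CH2:9]`

Two bonds have to break and one has to form: H7-C7 breaks, C4-N1 breaks, and C9-H7 forms. That is what the drawn reaction asks for, `[H]/N=N\[N:1]([CH3:7])[CH:4](N)[CH:5]=[CH2:9]>>[H]/N=N\[N:1]=[CH2:7].N/[CH:4]=[CH:5]\[CH3:9]`.

In the starting material `[H]/N=N\[N:1]([CH3:7])[CH:4](N)[CH:5]=[CH2:9]`, N1 carries a methyl group, C7 with H7 on it, and is also bonded to C4. C4 holds an amino group and a vinyl group, C5 and C9. H7 is handed from the methyl carbon to the vinyl end C9. As that happens, C7-N1 rises to a double bond, C4-C5 rises to a double bond, and C9-C5 drops to a single bond. The molecule comes apart into two fragments: `[H]/N=N\[N:1]=[CH2:7]`, which keeps N1 and C7, and `N/[CH:4]=[CH:5]\[CH3:9]`, where C9 has become a methyl group bearing the former H7.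

Trace the atoms involved: N1, C7, H7, C9, C5, C4, and back to N1. At the saddle point the reacting atoms form a ring of six atoms. The saddle point and the minima on either side of it were optimised at B3LYP-D3(BJ)/def2-SVP in the gas phase; each of the other levels was then applied as a single point to those same structures.

As someone who reads a barrier to judge a route, I want to know what the printed number depends on. How high is the barrier for this hydrogen transfer with fragmentation? How does the number differ when the energy is evaluated in another way on the same structures?

A word on conventions comes before any energy: what follows is electronic energy at B3LYP-D3(BJ)/def2-SVP in the gas phase wherever nothing else is named, with each barrier counted from the minimum at the reactant end of the path.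

The shifts come before the barriers themselves, starting with the level that keeps the basis set of the geometry. Going from B3LYP-D3(BJ)/def2-SVP to B3LYP/def2-SVP//B3LYP-D3(BJ)/def2-SVP, in electronic energy in the gas phase, moves the barrier, counted from the minimum at the reactant end of the path, by 0.9 kcal/mol, which counts as about the same. Next is a level with another basis set. Going from B3LYP-D3(BJ)/def2-SVP to M06-2X/def2-TZVP//B3LYP-D3(BJ)/def2-SVP, in electronic energy in the gas phase, raises the barrier, counted from the minimum at the reactant end of the path, by 7.0 kcal/mol. The remaining level shares that basis set. Going from B3LYP-D3(BJ)/def2-SVP to ωB97M-V/def2-TZVP//B3LYP-D3(BJ)/def2-SVP, in electronic energy in the gas phase, raises the barrier, counted from the minimum at the reactant end of the path, by 7.5 kcal/mol.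

Now the barriers, in the same order. The calculation finds that on the geometries optimised at B3LYP-D3(BJ)/def2-SVP, the saddle point's and those of the minima on both sides, the barrier in electronic energy above the minimum at the reactant end of the path in the gas phase comes to 40.9 kcal/mol at B3LYP-D3(BJ)/def2-SVP, 41.8 kcal/mol at B3LYP/def2-SVP, 48.0 kcal/mol at M06-2X/def2-TZVP and 48.4 kcal/mol at ωB97M-V/def2-TZVP.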